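Student: How high is the barrier when `NC(=O)OC(=O)OO` gives off carbon dioxide, and what does the transition state look like?

Let us begin with what a forecaster had in hand before any number existed. It saw the drawn structures, the list of bonds that change, the method and the medium. It saw no energy, no length and no bond order.

The structures themselves say this. In `N[C:3](=O)[O:2][C:4](=O)[O:1]O` the carbamoyl carbon C3 is bonded to O2, O2 is bonded to the carbonate carbon C4, and C4 carries the peroxide oxygen O1. The products are `O=[C:4]=[O:2]` and `N[C:3](=O)[O:1]O`. For that to happen the C3-O1 bond forms, the C3-O2 bond breaks and the C4-O1 bond breaks. The reacting atoms C3, O2, C4 and O1 make a ring of four atoms at the transition state.

From here the forecaster reasoned that a four-membered arrangement of this kind should be costly, that its ring angles would lie away from the trigonal geometry these carbons like, and that C3 would have to pass through a partly tetrahedral state with two long oxygen contacts. It thought that the amino group on C3 would feed electron density into the carbamoyl carbonyl and would make C3 a poorer partner for O1. The forecaster argued that O1 should be a polarisable nucleophile and that the release of carbon dioxide should supply a driving force. Weighing cost against driving force, the forecaster expected a barrier of intermediate height for a rearrangement of this type. On geometry, it expected the forming C3-O1 contact to be still long, since C3 would not yet be tetrahedral. It expected C4-O1 to be moderately stretched. With one bond incomplete and the other partly cleaved, the forecaster concluded that the transition state should be central.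

Now to the calculation, starting with the geometry of the saddle point. The new contact to the peroxide oxygen appears as C3-O1 measuring 1.94 Å at the transition state. The forecast of 1.98 Å for C3-O1 came out 0.04 Å too long, which counts as a hit. The bond that ties O1 to the departing carbon starts as C4-O1 measuring 1.34 Å at the reactant end of the path, and the optimised saddle point has C4-O1 measuring 1.51 Å at the transition state. On that length, the forecast of 1.76 Å for C4-O1 came out 0.25 Å too long. The remaining ring bond can be set beside it: C3-O2 at the transition state, 2.06 Å, is longer than C4-O1, 1.51 Å.

Lengths alone do not tell how far each bond has come, and for that a convention is needed: charges are IAO charges and bond orders are Wiberg bond orders in the IAO basis, at B3LYP-D3(BJ)/def2-SVP. In these terms C3-O1 has made 28% of its change in bond order at the transition state, and C3-O2 has made 74% of its change in bond order. For the bond to the carbonate carbon, C4-O1 has made 35% of its change in bond order. Over the set, the three forming and breaking bonds have made 46% of their change in bond order on average. Concerning the place of the saddle point on the path, the blind forecast that the transition state would be central holds: the saddle point is central.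

Your first question, the height, comes last. A word on how it is counted: energies are given in electronic energy at ωB97M-V/def2-TZVP//B3LYP-D3(BJ)/def2-SVP in the gas phase, unless something else is named, and a barrier is counted from the minimum at the reactant end of the path. The products lie at a reaction energy of -17.8 kcal/mol in electronic energy between the minima at the two ends of the path at ωB97M-V/def2-TZVP//B3LYP-D3(BJ)/def2-SVP in the gas phase. For the climb to the four-membered saddle point the calculation finds a barrier in electronic energy above the minimum at the reactant end of the path at ωB97M-V/def2-TZVP//B3LYP-D3(BJ)/def2-SVP in the gas phase that comes to 39.4 kcal/mol. The blind forecast of 34.0 kcal/mol for the barrier in electronic energy above the minimum at the reactant end of the path at ωB97M-V/def2-TZVP//B3LYP-D3(BJ)/def2-SVP in the gas phase came out 5.4 kcal/mol too low.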